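Look at the atoms around the reacting centres in `C1N(CCNC1)S(=O)(c1[c:1]([O-:6])c2nc(C)ccc2c(c1)S(=O)(=O)N1CCNCC1)=O.[CH2:8](c1ccc(F)cc1)[Br:3]>>[c:1]1([O:6][CH2:8]c2ccc(cc2)F)c(cc(S(N2CCNCC2)(=O)=O)c2c1nc(C)cc2)S(=O)(=O)N1CCNCC1.[Br-:3]`. On the left, O6 is drawn as an anionic oxygen bonded to the ring carbon C1. One neighbour of C1 bears a sulfonyl group with a piperazine ring on its sulfur; the other neighbour is a ring-fusion carbon bonded to the ring nitrogen. A second such sulfonyl group stands on the same ring. In the other molecule, C8 is a methylene carbon bonded to Br3 and to a benzene ring, with fluorine on the ring position opposite.

What happens here is an SN2 attack on an alkyl halide by an aryloxide.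

Which bonds change? O6-C8 forms and C8-Br3 breaks, both at the one carbon C8, and the bromine appears as bromide. In the product, O6 is bonded to both C1 and C8. C8 keeps its two hydrogens and its ring on both sides of the arrow.

How long are the two bonds at C8 in the transition structure? The fluorobenzyl bromide has C8-Br3 at 1.98 Å at the path's reactant end. The saddle point is the picture with O6-C8 at 1.91 Å and C8-Br3 at 2.64 Å at the transition state. The new bond in the product has an O6-C8 distance of 1.45 Å at the product end of the path.

How do the three atoms line up? O6, C8 and Br3 make an angle O6-C8-Br3 of 168° in the transition structure.

How far has each bond changed? In this account, GFN2-xTB yielded both the charges and the Wiberg bond orders. The two bonds at C8 show O6-C8 with a bond order of 0.40 at the saddle point and C8-Br3 with a bond order of 0.37.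

Does the bond from the ring to the oxygen take part, though it is drawn single on both sides? The calculation finds C1-O6 with a bond order of 1.35.

Which partner gives electrons? The substrate has given up charge at the saddle point, and the fluorobenzyl bromide has taken up charge at the saddle point.

How high does the barrier lie? OrbMol v2 (a neural network potential) yielded both energies and geometries. In what comes next, numbers mean gas-phase free energy (298 K and 1 atm, low modes after Grimme), counted from the two partners' complex, except where stated. This step has a barrier that comes to 20.7 kcal/mol. The path was followed from one initial conformer. The potential imitates ωB97M-V in def2-TZVPD.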